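How far does the barrier of this step differ from one level of theory to another?

Start with the bonds that have to be made and broken, and read them from the reaction itself: `C/[C:4](O)=[CH:9]\[CH:1]=O>>C[C@@H:4](O)[CH:9]=[C:1]=O`. C4-H1 forms and C1-H1 breaks, so H1 leaves the carbonyl carbon C1 and arrives on C4, the carbon that bears the methyl and the hydroxyl group. C9 stands between these two carbons. C1-C9 rises to a double bond, and C4-C9 drops to a single bond. In the drawn product C1 has double bonds to C9 and to its oxygen, while C4 carries four single bonds. At the saddle point the reacting atoms C1, C9, C4 and H1 form a ring of four atoms.

The saddle point and the minima on both sides were optimised at B3LYP-D3(BJ)/def2-SVP in the gas phase, and that is the geometry's own level. Each other level is a single point on those structures. Three things are then open. What does going to each other level do to the barrier? What barrier stands at each level? And what reaction energy belongs to each? For the energies, barriers are counted from the minimum at the reactant end of the path; unless something else is named they are given in electronic energy, in the gas phase, at B3LYP-D3(BJ)/def2-SVP.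

Take B3LYP/def2-SVP first: in electronic energy in the gas phase, the change from B3LYP-D3(BJ)/def2-SVP to B3LYP/def2-SVP//B3LYP-D3(BJ)/def2-SVP moves the barrier, counted from the minimum at the reactant end of the path, by 0.3 kcal/mol, which counts as about the same. Next, in electronic energy in the gas phase, the change from B3LYP-D3(BJ)/def2-SVP to M06-2X/def2-TZVP//B3LYP-D3(BJ)/def2-SVP raises the barrier, counted from the minimum at the reactant end of the path, by 3.7 kcal/mol. Then, in electronic energy in the gas phase, the change from B3LYP-D3(BJ)/def2-SVP to ωB97M-V/def2-TZVP//B3LYP-D3(BJ)/def2-SVP raises the barrier, counted from the minimum at the reactant end of the path, by 1.9 kcal/mol.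

Now for the barriers themselves, in the same order of levels. Keeping the structures of the saddle point and of the minima on both sides as B3LYP-D3(BJ)/def2-SVP gave them, the barrier in electronic energy above the minimum at the reactant end of the path in the gas phase is 60.1 kcal/mol at B3LYP-D3(BJ)/def2-SVP, 60.4 kcal/mol at B3LYP/def2-SVP, 63.8 kcal/mol at M06-2X/def2-TZVP and 62.0 kcal/mol at ωB97M-V/def2-TZVP.

That leaves the two ends of the path. The calculation gives the step an 11.5 kcal/mol reaction energy in electronic energy between the minima at the two ends of the path at B3LYP-D3(BJ)/def2-SVP in the gas phase. Beside it stands an 11.3 kcal/mol reaction energy in electronic energy between the minima at the two ends of the path at B3LYP/def2-SVP//B3LYP-D3(BJ)/def2-SVP in the gas phase. Then come an 8.0 kcal/mol reaction energy in electronic energy between the minima at the two ends of the path at M06-2X/def2-TZVP//B3LYP-D3(BJ)/def2-SVP in the gas phase and an 8.1 kcal/mol reaction energy in electronic energy between the minima at the two ends of the path at ωB97M-V/def2-TZVP//B3LYP-D3(BJ)/def2-SVP in the gas phase.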